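`C=CC[N+:5](=[CH2:2])[O-:4].CC(=O)N[CH:9]=[CH2:7]>>C=CC[N:5]1[CH2:2][C@H:9](NC(C)=O)[CH2:7][O:4]1`

`C=CC[N+:5](=[CH2:2])[O-:4].C1CC1[CH:9]=[CH2:7]>>C=CC[N:5]1[CH2:2][C@H:9](C2CC2)[CH2:7][O:4]1`

The pair shown is made of two reactions of a single class: from left to right as drawn, a 1,3-dipolar cycloaddition of a nitrone to an alkene each time.

One group separates the two reactions: the acetamido member has an acetamido group on C9 where the cyclopropyl member has a cyclopropyl group. Two molecules stand on the left of each arrow. One is the same nitrone in both, with a positively charged nitrogen, N5, double-bonded to the methylene carbon C2 and single-bonded to the negatively charged oxygen O4; N5 also carries an allyl group. The other is an alkene with one group on it, in which C9 is double-bonded to the end carbon C7. One neutral molecule stands on the right of each arrow, built on a five-membered ring of N5, C2, C9, C7 and O4. Two bonds form, the same in both members: C2-C9 and O4-C7. C2-N5 drops to a single bond, and C9-C7 drops to a single bond. The changed group stands directly on C9, an atom whose bonds change, on both sides of the arrow: C9 is an alkene carbon on the left and a ring carbon on the right. The acetamido group is joined to C9 through its nitrogen, the cyclopropyl group through a carbon of its three-membered ring.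

Neither the kind of energy nor the medium changes: each number is an electronic reaction energy in the gas phase; right-hand side less left-hand side, taken between the separate, relaxed molecules of the two sides: that is either member's reaction energy; reactants and products keep the structures optimised at B3LYP-D3(BJ)/def2-SVP, at whichever level their energy is computed; lower means more negative or less positive, and a lower member is named only where the two differ by more than 1.0 kcal/mol. At B3LYP-D3(BJ)/def2-SVP, -26.3 kcal/mol is computed as the reaction energy of the acetamido member, -29.3 kcal/mol as that of the cyclopropyl member; the two differ by 3.0 kcal/mol, with the cyclopropyl member the lower. At ωB97M-V/def2-TZVP the reaction energy of the acetamido member is -29.4 kcal/mol and that of the cyclopropyl member -33.3 kcal/mol; the difference comes to 3.9 kcal/mol, and the lower value belongs to the cyclopropyl member. The cyclopropyl member's reaction energy less the acetamido member's equals the energy of an exchange on paper, in which the cyclopropyl member's reaction runs forwards and the acetamido member's backwards. As the level changes, the acetamido member's reaction energy shifts by -3.1 kcal/mol, the cyclopropyl member's by -4.0 kcal/mol; the difference was -3.0 kcal/mol and becomes -3.9 kcal/mol: a change of 0.9 kcal/mol. For 278 pairs from 342 reactions of the class, a pair's difference changes by a median of 0.8 kcal/mol, against 3.6 kcal/mol for a reaction energy alone, both as sizes; in eight pairs out of ten the change is 1.7 kcal/mol or less; a lower member can be named at B3LYP-D3(BJ)/def2-SVP in 191 pairs: at ωB97M-V/def2-TZVP the same member is lower in 161, the other in 1, and the call is too close in 29; this pair was itself counted. Looking ahead to the next pair of this class, the difference at B3LYP-D3(BJ)/def2-SVP is kept as the estimate at ωB97M-V/def2-TZVP, with 1.7 kcal/mol either way covering eight cases out of ten; the ranking is kept in 161 of 191 ranked pairs; for a single reaction energy the median shift is 3.6 kcal/mol, two times the difference's 0.8 kcal/mol or more; the counts compare one setting with the other and give no verdict on either level. Carried over unchanged, this pair's difference would be off by 0.9 kcal/mol, within the 1.7 kcal/mol allowed; and the cyclopropyl member keeps the lower reaction energy from B3LYP-D3(BJ)/def2-SVP to ωB97M-V/def2-TZVP.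

How often such an estimate holds was counted on some computed cases of the class; for further cases it may hold less often.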